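Draw the two partners side by side. Butadiene, `C=CC=C`, is the same in both, and the aldehyde is either `[O:2]=[CH:4]C1CC1` or `CC(C)[CH:4]=[O:2]`. The carbonyl carbon C4 carries one hydrogen and one group, and that group is all that varies: a cyclopropyl ring joined through one ring carbon, or an isopropyl group joined through its central carbon. Labelled, the cyclopropyl step is `[CH2:6]=[CH:5][CH:7]=[CH2:3].C1CC1[CH:4]=[O:2]>>C1CC1[C@@H:4]1[CH2:6][CH:5]=[CH:7][CH2:3][O:2]1`, and the isopropyl member carries the same labels. Two bonds must form: C6-C4 from one end of the diene to the carbonyl carbon, and C3-O2 from the other end to the carbonyl oxygen. C5-C7 rises to a double bond, while C5-C6, C3-C7 and the carbonyl C4-O2 drop to single bonds, and the product is a six-membered ring holding one oxygen. The varied group therefore sits directly on C4, an atom that gains a bond in this step.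

The forecaster reasoned that electrons would flow from the diene into the empty orbital of the carbonyl. It reasoned that anything feeding electron density into C4 should raise the barrier. The forecaster pictured the bent bonds of the cyclopropyl ring acting much like a conjugated double bond. That conjugation should settle the starting aldehyde and should be largely lost on the way to the transition state. The isopropyl group was thought to donate only weakly. The forecaster concluded that the isopropyl member would have the lower barrier, and it also guessed the size of the gap.

Unless something else is named, an energy here is an electronic energy at ωB97M-V/def2-TZVP on geometries from B3LYP-D3(BJ)/def2-SVP in the gas phase, and a barrier is counted from the separated molecules. The blind forecast that the isopropyl member would have the lower barrier holds: the barrier in electronic energy above the separated molecules at ωB97M-V/def2-TZVP//B3LYP-D3(BJ)/def2-SVP in the gas phase for the cyclopropyl member, 29.0 kcal/mol, is higher than that for the isopropyl member, 26.6 kcal/mol. On the size of the gap, the blind forecast of 1.3 kcal/mol for the gap by which the isopropyl member would lie below the other, both barriers taken in electronic energy above the separated molecules at ωB97M-V/def2-TZVP//B3LYP-D3(BJ)/def2-SVP in the gas phase, came out 1.1 kcal/mol too small, which counts as a hit. Read from the cyclopropyl member to the isopropyl member, the barrier in electronic energy above the separated molecules at ωB97M-V/def2-TZVP//B3LYP-D3(BJ)/def2-SVP in the gas phase of the isopropyl member lies 2.4 kcal/mol below that of the cyclopropyl member.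

What do the two transition states look like? In each member the reacting atoms form a ring of six atoms, endo. The group stands on C4. The next bond to ask about is C6-C4, and then C3-O2. By bond order is meant the Wiberg bond order in the IAO basis, at B3LYP-D3(BJ)/def2-SVP. The two members are about the same in the C6-C4 distance, the C3-O2 distance, the mean share of their change in bond order that the two forming bonds have made and the synchronicity, all at the transition state. For the place of the saddle point along the path, the transition state is central in both members.

Then comes the end of the step: the ring `C1=CC[C@@H](C2CC2)OC1` for the cyclopropyl member and `CC(C)[C@H]1CC=CCO1` for the isopropyl member. The reaction energy in electronic energy between the separate, relaxed molecules of the two sides at ωB97M-V/def2-TZVP//B3LYP-D3(BJ)/def2-SVP in the gas phase for the cyclopropyl member, -24.1 kcal/mol, is higher than that for the isopropyl member, -26.7 kcal/mol. Last comes the pair of barriers from the method that made the geometries: the barrier in electronic energy above the separated molecules at B3LYP-D3(BJ)/def2-SVP in the gas phase for the cyclopropyl member, 24.4 kcal/mol, is higher than that for the isopropyl member, 21.7 kcal/mol.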